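The forecaster thought first of a carbamoyl group shifting from carbon to oxygen inside one molecule. That was its reading of `C[C@@H:3]([CH:5]=[O:1])[C:6](N)=O>>C/[CH:3]=[CH:5]/[O:1][C:6](N)=O`, and everything else it said hangs on that reading.

What I can read off the structures myself. The reactant `C[C@@H:3]([CH:5]=[O:1])[C:6](N)=O` has C3 carrying a methyl group, the aldehyde carbon C5 and the amide carbon C6. O1 is the aldehyde oxygen, double bonded to C5. In the product `C/[CH:3]=[CH:5]/[O:1][C:6](N)=O` C6 sits on O1. O1-C6 forms. C3-C6 breaks. C3-C5 rises to a double bond. C5-O1 drops to a single bond. The reacting atoms C3, C5, O1 and C6 make a ring of four atoms at the transition state. The product side is one molecule.

Now the forecaster's reasoning, in short. The forecaster pictured C6 bridging C3 and O1 in a tight ring of four. It reasoned that the oxygen lone pair would add to an electrophilic C6 while the bond to C3 was loosened. The forecaster argued that the amino group on C6 would donate into the carbonyl group, and that this should make C6 a weaker electrophile and push the barrier up. It thought that the in-plane approach of the lone pair would spare the step the worst of a forbidden geometry. The forecaster judged that the tight ring and the cleavage of a carbon-carbon single bond would nevertheless keep the barrier up. For the geometry it expected the breaking bond to be stretched beyond an ordinary single bond, and it expected the forming bond to be long still and somewhat the shorter of the two. The forecaster concluded that both partial bonds would be of like extent, so that the transition state should be central.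

Where the numbers come from, noted once for later.

The data set of Grambow, Pattanaik and Green gives the saddle point and the energies at B97-D3/def2-mSVP: electronic energies in the gas phase, each side as the set optimised it. Ours, at B3LYP-D3(BJ)/def2-SVP on the set's geometries, are the bond orders (Wiberg, IAO basis), the IAO charges and any energy named at that level. The set checked that the motion of the imaginary mode fits the bonds that change, and it reports no path followed down from the saddle point.

Geometry next. As reference marks, the calculation gives C3-C6 measuring 1.53 Å in the reactant, and O1-C6 measuring 1.38 Å in the product. The saddle point shows lengths of 1.90 Å for O1-C6 and 2.22 Å for C3-C6 at the transition state. The mode that goes with this structure has a single imaginary frequency of 620i cm-1.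

Bond orders for the same picture. For the two bonds to C6 the calculation gives O1-C6 with a bond order of 0.41 at the transition state and C3-C6 with a bond order of 0.30. The other two sides of the ring show C3-C5 with a bond order of 1.41 and C5-O1 with a bond order of 1.42. On how far each has come: O1-C6 stands at 41% of its change in bond order, and C3-C6 stands at 69% of its change in bond order. Comparing these two shares: C3-C6 is further along than O1-C6 at the transition state. For the pair as a whole, on average the two forming and breaking bonds stand at 55% of their change in bond order at the transition state.

Charges, worth a note beside the forecaster's talk of oxygen and C6. The calculation gives C6 with a charge of 0.43 e in the reactant and C6 with a charge of 0.52 e at the transition state. For the carbon that gives up the group it gives C3 with a charge of -0.19 e in the reactant and C3 with a charge of -0.30 e at the transition state. For the oxygen it gives O1 with a charge of -0.37 e in the reactant and O1 with a charge of -0.42 e at the transition state.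

Energies. The calculation gives a barrier above the reactant that comes to 53.3 kcal/mol. For the two sides against each other it gives a reaction energy that comes to 4.1 kcal/mol. For the way back it gives a 49.1 kcal/mol reverse barrier above the product. As a second value the calculation gives a barrier above the reactant at B3LYP-D3(BJ)/def2-SVP//B97-D3/def2-mSVP that comes to 62.8 kcal/mol.

Verdicts, item by item. On the forming bond: the blind forecast of 1.95 Å for O1-C6 at the transition state is 0.05 Å longer than the calculated value and counts as a hit. On the breaking bond: the forecast of 2.05 Å for C3-C6 is 0.17 Å shorter than the calculated value. On the position of the saddle point: the blind forecast that the transition state would be central holds: the saddle point is central. On the height: the blind forecast of 38.0 kcal/mol for the barrier lies 15.3 kcal/mol under the calculated value.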